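How close do the two reacting carbons stand at the transition state of this step, and how high is its barrier? The step as drawn is `c1ccccc1[C@H]([CH:3]CC)c1ccc(cc1)Cn1c2nc(C)cc(C)c2nc1CC.[CH:7](=[CH2:5])C#N>>[C@@H]([C@H:3](CC)[CH2:5][CH:7]C#N)(c1ccc(Cn2c(nc3c2nc(C)cc3C)CC)cc1)c1ccccc1`. The drawing shows an attack of a carbon radical on an alkene that bears an acceptor group.

In the substrate the radical centre is C3. It carries one hydrogen, an ethyl group and a neighbouring stereogenic carbon. That neighbour bears a phenyl ring and a second benzene ring, which is joined through a methylene group to a ring nitrogen of a fused bicyclic ring system with two methyl groups and an ethyl group. In the acrylonitrile, C5 is the methylene end of the alkene and C7 carries the cyano group. Comparing the two sides, one new bond forms, C3-C5, and C5-C7 becomes a single bond. The product carries its radical centre on C7, beside the cyano group, and C3 has become a stereocentre.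

How long is the forming bond at the saddle point, and how long is the alkene bond there? The alkene bond serves as the reference, with C5-C7 measuring 1.33 Å in the path's first minimum. The computed geometry shows C3-C5 measuring 2.31 Å in the transition structure and C5-C7 at 1.36 Å at the transition state. On the other side of the step stand C3-C5 at 1.54 Å at the path's end and C5-C7 at 1.49 Å at the path's product end.

What does it cost to reach that transition state? Here, the measure is gas-phase free energy (298 K and 1 atm, low modes after Grimme), from the complex of the two partners. The source of energies and geometries is a neural network potential named OrbMol v2. This addition has a 7.3 kcal/mol barrier. And where does the step finish? The calculation returns a reaction energy of -23.0 kcal/mol from start to end of the path. Just one starting arrangement and conformer of the partners was followed. The potential mimics ωB97M-V in def2-TZVPD.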